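Start with what the drawings show. The first partner, `[O-:7][N+:2]#[C:4]C(F)(F)F`, is a linear three-atom unit, C4-N2-O7, with a trifluoromethyl group on C4, a formal positive charge on N2 and a formal negative charge on O7. The second partner, `C[C:6]1=[CH:3]CCCC1=O`, is a six-membered ring ketone whose ring double bond C3-C6 lies next to the carbonyl group. C6 carries a methyl group and is the carbon attached to the carbonyl carbon; C3 carries one hydrogen and is attached to a ring methylene group.

In the product, `C[C@:6]12[O:7][N:2]=[C:4](C(F)(F)F)[C@H:3]1CCCC2=O`, the two ends of the three-atom unit are tied to the two alkene carbons. C4-C3 forms and O7-C6 forms. C4-N2 drops to a double bond, and C3-C6 drops to a single bond. The oxygen thus ends up on the carbon that holds the methyl group and the carbonyl neighbour, while the carbon with the trifluoromethyl group ends up on the carbon with the hydrogen. At the saddle point the reacting atoms form a ring of five atoms: C4, N2, O7, C6 and C3.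

The saddle point and the minima on both sides were optimised at B3LYP-D3(BJ)/def2-SVP; each other level is a single point on those structures. How high is the barrier for this step? And how differently does the number read when another level is named beside it?

A convention is needed here: unless something else is named, an energy here is an electronic energy at B3LYP-D3(BJ)/def2-SVP in the gas phase, and a barrier is counted from the separated molecules. For the geometry's own level, the calculation gives a barrier of 4.8 kcal/mol in electronic energy above the separated molecules at B3LYP-D3(BJ)/def2-SVP in the gas phase.

Now the other levels by name, one after another. Next in the series stands a barrier of 3.5 kcal/mol in electronic energy above the separated molecules at B3LYP-D3(BJ)/6-31G(d)//B3LYP-D3(BJ)/def2-SVP in the gas phase. The computed result after that is a barrier of 13.6 kcal/mol in electronic energy above the separated molecules at B3LYP/def2-SVP//B3LYP-D3(BJ)/def2-SVP in the gas phase. The following entry is a barrier of 12.3 kcal/mol in electronic energy above the separated molecules at B3LYP/6-31G(d)//B3LYP-D3(BJ)/def2-SVP in the gas phase. Two further levels remain, of which one yields a barrier of 8.8 kcal/mol in electronic energy above the separated molecules at M06-2X/6-31G(d)//B3LYP-D3(BJ)/def2-SVP in the gas phase. The other yields a barrier of 10.1 kcal/mol in electronic energy above the separated molecules at ωB97X-D/6-311+G(d,p)//B3LYP-D3(BJ)/def2-SVP in the gas phase.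

How much is released once both bonds are made? The product side comes out with a -44.1 kcal/mol reaction energy in electronic energy between the separate, relaxed molecules of the two sides at B3LYP-D3(BJ)/def2-SVP in the gas phase.

Then the shifts, in the same order of levels. Set against B3LYP-D3(BJ)/def2-SVP, B3LYP-D3(BJ)/6-31G(d)//B3LYP-D3(BJ)/def2-SVP lowers the barrier, counted from the separated molecules, by 1.3 kcal/mol, both in electronic energy in the gas phase. Set against B3LYP-D3(BJ)/def2-SVP, B3LYP/def2-SVP//B3LYP-D3(BJ)/def2-SVP raises the barrier, counted from the separated molecules, by 8.8 kcal/mol, both in electronic energy in the gas phase. Set against B3LYP-D3(BJ)/def2-SVP, B3LYP/6-31G(d)//B3LYP-D3(BJ)/def2-SVP raises the barrier, counted from the separated molecules, by 7.5 kcal/mol, both in electronic energy in the gas phase. Set against B3LYP-D3(BJ)/def2-SVP, M06-2X/6-31G(d)//B3LYP-D3(BJ)/def2-SVP raises the barrier, counted from the separated molecules, by 4.0 kcal/mol, both in electronic energy in the gas phase. Set against B3LYP-D3(BJ)/def2-SVP, ωB97X-D/6-311+G(d,p)//B3LYP-D3(BJ)/def2-SVP raises the barrier, counted from the separated molecules, by 5.3 kcal/mol, both in electronic energy in the gas phase. Outside that comparison, ωB97M-V/def2-TZVP, which benchmarks usually find more accurate, gives this step a reaction energy of -52.2 kcal/mol on the same geometries. ωB97M-V/def2-TZVP also gives this step a barrier of 10.7 kcal/mol, though it may overshoot there.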